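`CO/[CH:7]=[CH:3]/[CH2:2][B:5](OC)OC.FC(F)[CH:9]=[O:6]`

On one partner a methoxy group sits on C7, one end of the double bond between C7 and C3; at the other end of that double bond, C3 carries a methylene carbon, C2, and C2 carries boron, B5, which holds two methoxy groups of its own. On the other partner the aldehyde carbon C9 bears one hydrogen and a difluoromethyl group, and its oxygen is O6: `CO/[CH:7]=[CH:3]/[CH2:2][B:5](OC)OC.FC(F)[CH:9]=[O:6]>>CO[C@@H:7]([CH:3]=[CH2:2])[C@@H:9](C(F)F)[O:6][B:5](OC)OC`. As drawn, from left to right, this step is an allylboration of an aldehyde.

The boron-bearing molecule is drawn with its double bond trans: the methoxy group on C7 and the methylene carbon C2 stand on opposite sides of it. C7 and C3 each carry one hydrogen. Boron has three bonds as drawn, one to C2 and two to methoxy oxygens, and no charge is drawn on it. In the aldehyde, O6 has a double bond to C9 and no other neighbour.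

Six atoms take part in the change: C2, C3, C7, C9, O6 and B5. C7-C9 forms, joining the carbon that holds the methoxy group to the aldehyde carbon. B5-O6 forms, joining boron to the aldehyde oxygen. C2-B5 breaks. C7-C3 drops to a single bond, C3-C2 rises to a double bond, and O6-C9 drops to a single bond. At the transition state the reacting atoms form a ring of six atoms, in a boat shape.

In the product, C7 bears its methoxy group, one hydrogen, the new vinyl group and C9. C9 bears one hydrogen, the difluoromethyl group and O6, and boron now has three oxygens around it. C7 and C9 are both drawn with a defined configuration.

The geometries come from B3LYP-D3(BJ)/def2-SVP; the barriers, electronic energies in the gas phase, count from the separated molecules. The barrier of this step: 3.6 kcal/mol at B3LYP-D3(BJ)/def2-SVP; 12.2 kcal/mol at B3LYP-D3(BJ)/def2-TZVP; the move, +8.6 kcal/mol. Among the 70 steps of its class computed alike the median move is +6.8 kcal/mol; between +5.6 kcal/mol and +8.1 kcal/mol lie eight of ten: this step lies over the upper end of that span. In eight of ten or more of these steps the class's median, added to the barrier at B3LYP-D3(BJ)/def2-SVP, gave the barrier at B3LYP-D3(BJ)/def2-TZVP to within 1.3 kcal/mol: on a next step of the class computed alike allow for that much. This step's own sum, 10.4 kcal/mol, misses its barrier at B3LYP-D3(BJ)/def2-TZVP by 1.8 kcal/mol: more than the allowance; with nothing added the two barriers lie 8.6 kcal/mol apart; this step is itself among the 70 steps counted.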